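Which bonds have to be made and broken, named by their atom labels, in `C[C@@:3]1([CH:6]=O)[CH:1]=[CH:2][CH:5]=[C:8]1Oc1ccccc1>>C[C:3]1=[CH:1][CH:2]=[CH:5][C@:8]1(Oc1ccccc1)[CH:6]=O`?

The step drawn here, read from left to right, is a [1,5]-sigmatropic shift of an acyl group around a cyclopentadiene ring.

C6-C3 breaks and C6-C8 forms. One bond is lost and one new bond is made, and both have C6 at one end. C6 is the carbon of the formyl group, and the carbon-oxygen double bond of that group stands in both structures.

What does the reactant hold at these atoms? Its five-membered carbon ring runs through C3, C1, C2, C5 and C8. C3 is the one saturated ring carbon. It has four carbon neighbours: C1, C8, the carbon of a methyl group and C6, and it is a stereocentre as drawn. C8 is a ring neighbour of C3 and carries a phenoxy group through its oxygen. C1, C2 and C5 each carry one hydrogen. The ring double bonds are C1-C2 and C5-C8, and a single bond, C2-C5, joins them.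

What becomes of the ring double bonds in the same step? C3-C1 rises to a double bond, and C5-C2 rises to a double bond. C8-C5 drops to a single bond, and C2-C1 drops to a single bond. The methyl group and the phenyl ring of the phenoxy group hold no bond that changes.

What is new in the product? C8 is now the saturated ring carbon and the stereocentre as drawn, and it bears the phenoxy oxygen and the formyl group side by side. C3 now bears the methyl group as its one substituent and stands in a ring double bond.

Counted from the reactant at its lowest located minimum; in this class one molecule passes through the saddle point; all at B3LYP-D3(BJ)/def2-SVP, geometries and harmonic frequencies too, as an ideal gas at 298.15 K and 1 atm.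

Added here are the changes in zero-point energy and thermal enthalpy and the entropy term, which is minus the temperature times the change in entropy.

In electronic energy 23.8 kcal/mol, in free energy 23.9 kcal/mol: this reaction's correction comes to +0.1 kcal/mol.

By itself the entropy term is +1.7 kcal/mol: on one molecule's way to the saddle point, translation and nearly all rotation stay as they were.

In the 145 reactions counted for this class the median correction is -0.6 kcal/mol, four in five from -1.4 kcal/mol to +0.1 kcal/mol; here it lies at the upper end of that range.

Among these reactions a correction of -0.6 kcal/mol brought the electronic barrier to the one in free energy, within a margin of 0.8 kcal/mol, in at least four cases in five.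

For this reaction the median correction gives 23.2 kcal/mol, the computed barrier 23.9 kcal/mol: a gap of 0.7 kcal/mol, inside the margin.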